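Note to self on `O=[S@@:1](c1ncco1)[O:7][CH2:6][CH:8]=[CH2:2]>>O=[S@:1](c1ncco1)([CH2:2][CH:8]=[CH2:6])=[O:7]`: C2-S1 has to be made and C6-O7 has to be broken. As drawn, from left to right, this step is a [2,3] rearrangement of an allyl sulfinate to an allyl sulfone. In the sulfinate, S1 has three neighbours: an oxo oxygen, O7, and the carbon of a five-membered oxazole ring that lies between the ring nitrogen and the ring oxygen. S1 is drawn with a defined configuration. O7 carries the allyl chain through C6, a methylene carbon joined to the middle carbon C8, which bears one hydrogen and is doubly bonded to the terminal methylene C2. In the sulfone, S1 has four neighbours: that same ring carbon, C2, and two oxo oxygens, one of them O7. In the drawing, C8-C6 rises to a double bond, C2-C8 drops to a single bond, and O7-S1 rises to a double bond. C6 ends as the terminal methylene and C2 as the methylene on sulfur. At the saddle point, S1, O7, C6, C8 and C2 form a ring of five atoms. Every barrier here is an electronic energy at B3LYP-D3(BJ)/def2-SVP; barriers are heights above the reactant at its lowest located minimum; the structures are the gas-phase ones throughout, and a solvent model is laid on them in single-point calculations. For this step the calculation gives a barrier of 34.5 kcal/mol in a conductor-like polarizable continuum model of acetonitrile and of 35.4 kcal/mol in the SMD (solvation model based on density) continuum model of acetonitrile, a shift of +0.9 kcal/mol with the change of model. In the class as counted, 96 steps, this change of model moves the barrier by +0.5 kcal/mol in the median; +0.3 kcal/mol to +0.9 kcal/mol covers eight of ten steps; this step belongs to those counted and lies at the upper edge of that span. Where a further step of this class comes in, to get the barrier in the SMD model of acetonitrile, add 0.5 kcal/mol to the one in the conductor-like model of acetonitrile, the margin being 0.4 kcal/mol, the farthest that the span runs from its median; the margin is as wide as the shift scatters in the class and says nothing of a model's accuracy; more than half of the median shift is margin here (0.4 kcal/mol of 0.5 kcal/mol): the direction carries to a further step, the size much less so. With this step's own numbers the rule reads 34.5 kcal/mol plus 0.5 kcal/mol, or 35.0 kcal/mol; in the SMD model of acetonitrile the calculation finds 35.4 kcal/mol, and that leaves 0.4 kcal/mol, inside the margin; with nothing added the gap would be 0.9 kcal/mol.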